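`CC[N:8]=[N+:2]=[N-:3].C1COC(C[C:4]#[CH:5])O1>>CC[n:8]1[n:2][n:3][cH:5][c:4]1CC1OCCO1`

`CC[N:8]=[N+:2]=[N-:3].CC(=O)OCC[C:4]#[CH:5]>>CC[n:8]1[n:2][n:3][cH:5][c:4]1CCOC(C)=O`

As drawn, from left to right, either reaction is a 1,3-dipolar cycloaddition of an azide to an alkyne.

Both reactions start from the same azide, ethyl azide: a chain of three nitrogens, N8, N2 and N3, with the ethyl group on N8. Both partners are terminal alkynes with a triple bond between C4 and C5; C5 carries a hydrogen and C4 carries the side chain. In both reactions two new bonds form: N8-C4 closes at one end of the azide and N3-C5 at the other. No atom leaves and no bond breaks outright. The new ring has five atoms: N8, N2, N3, C5 and C4.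

The one change lies in the side chain. In each member C4 carries a methylene. In the 1,3-dioxolan-2-yl member that methylene carries the 1,3-dioxolan-2-yl group, a five-membered ring with two oxygens, joined through the carbon between them. In the acetoxymethyl member it carries the acetoxymethyl group, a second methylene whose oxygen holds an acetyl group. The changed group stands one methylene away from C4, on no reacting atom and next to none. Each product is a triazole with the ethyl group on N8, the side chain on C4 and a hydrogen on C5.

A barrier means, for both members, the height above the separated molecules; all barriers here are electronic energies in the gas phase; gaps of 1.0 kcal/mol or less are left uncalled; each structure is the one optimised at B3LYP-D3(BJ)/def2-SVP, whatever the level of its energy.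

The barriers at M06-2X/def2-TZVP are 21.2 kcal/mol for the 1,3-dioxolan-2-yl member and 22.3 kcal/mol for the acetoxymethyl member: the 1,3-dioxolan-2-yl member has the lower barrier, by 1.1 kcal/mol.

For the 1,3-dioxolan-2-yl member the barrier at ωB97M-V/def2-TZVP is 18.5 kcal/mol, for the acetoxymethyl member it is 19.1 kcal/mol: the two lie 0.6 kcal/mol apart, too close to call.

The 1,3-dioxolan-2-yl member's barrier moves by -2.7 kcal/mol from M06-2X/def2-TZVP to ωB97M-V/def2-TZVP, the acetoxymethyl member's by -3.2 kcal/mol; with its sign, as the acetoxymethyl member's barrier less the 1,3-dioxolan-2-yl member's, the gap reads +1.1 kcal/mol and then +0.6 kcal/mol: a move of 0.5 kcal/mol.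

Taking the counted pairs of the class together, 420 pairs of 327 reactions, a single barrier moves by a median of 2.6 kcal/mol, the gap of a pair by a median of 0.1 kcal/mol, signs left aside; eight of ten gaps stay within 0.3 kcal/mol; the order that is called at M06-2X/def2-TZVP, in 229 pairs, stands at ωB97M-V/def2-TZVP in 217, is turned round in none and is too close to call in 12; this pair is one of those counted.

Where a further pair of the class comes in, the gap at M06-2X/def2-TZVP stands for the gap at ωB97M-V/def2-TZVP, give or take 0.3 kcal/mol in eight cases of ten; a single barrier is another matter: its median move, 2.6 kcal/mol, is at least twice the gap's, 0.1 kcal/mol; the 0.3 kcal/mol comes from the spread of the gaps' moves and says nothing of the error of either level.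

This pair's gap moves by 0.5 kcal/mol, beyond the allowance of 0.3 kcal/mol; the pair's order, called at M06-2X/def2-TZVP, comes too close to call at ωB97M-V/def2-TZVP.

How often such an estimate holds was counted on some computed cases of the class; for further cases it may hold less often.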